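`CCC(=O)[C:5]#[N+:7][N-:6]C.[CH2:9]=[O:3]`

Two bonds have to be made in this step, C5-O3 and N6-C9, and the reaction as drawn is `CCC(=O)[C:5]#[N+:7][N-:6]C.[CH2:9]=[O:3]>>CCC(=O)[C:5]1=[N:7][N:6](C)[CH2:9][O:3]1`. In `CCC(=O)[C:5]#[N+:7][N-:6]C`, the three atoms C5, N7 and N6 form a chain. C5 is joined to N7 by a triple bond and also carries the carbonyl carbon of the propanoyl side chain. N7 bears the formal positive charge, and N6, which carries a methyl group, bears the formal negative charge. In `[CH2:9]=[O:3]`, C9 and O3 are joined by a double bond. O3 is to bond to C5, and C9 to N6. O3-C9 drops to a single bond in the same step. C5-N7 is drawn as a triple bond on the left and as a double bond on the right. N7-N6 is drawn as a single bond on both sides of the arrow. The drawn product `CCC(=O)[C:5]1=[N:7][N:6](C)[CH2:9][O:3]1` holds a five-membered ring, and the side-chain carbonyl group stays attached at C5 as a substituent.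

As drawn, from left to right, this step is a 1,3-dipolar cycloaddition of a nitrile imine to a carbonyl group.

The drawing fixes the connectivity of the step; the height of the barrier and the position of the transition state on the path are for the calculation to supply. The level is B3LYP-D3(BJ)/def2-SVP in the gas phase, the energies are given in electronic energy and a barrier is counted from the complex of the two partners, unless something else is named. Bond orders are Wiberg bond orders in the IAO basis and charges are IAO charges.

The bonds to watch along the path are C5-O3 and N6-C9. Here, for C5-O3 and N6-C9, at 1% of the stretch of the path in which the bonds change, the electronic energy at B3LYP-D3(BJ)/def2-SVP in the gas phase is 2.6 kcal/mol above the complex of the two partners, with C5-O3 at 2.63 Å (bond order 0.04), N6-C9 at 2.43 Å (0.12).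

Where on the path does the transition state lie? The transition state lies at 43% of the stretch of the path in which the bonds change. How high does it stand? The calculation finds a barrier of 6.9 kcal/mol at B3LYP-D3(BJ)/def2-SVP in the gas phase, in electronic energy, above the complex of the two partners. Beside it stands a barrier of 8.7 kcal/mol at ωB97M-V/def2-TZVP//B3LYP-D3(BJ)/def2-SVP in the gas phase, in electronic energy, above the complex of the two partners.

How far along are the two forming bonds at the transition state, by bond order? The two forming bonds have made 26% of their change in bond order at the transition state, on average: by that measure (under 40% early, over 60% late) it is early; where it lies on the way, in per cent of the stretch, is another measure. The path runs in one stage.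

Then, for C5-O3 and N6-C9, at 98% of the stretch of the path in which the bonds change, the electronic energy at B3LYP-D3(BJ)/def2-SVP in the gas phase is 35.1 kcal/mol below the complex of the two partners, with C5-O3 at 1.48 Å (bond order 0.93), N6-C9 at 1.52 Å (0.94). The path goes on beyond the point at 98% of that stretch: the energy there is still 9.4 kcal/mol above the minimum at the product end of the path. The step has a -44.5 kcal/mol reaction energy at B3LYP-D3(BJ)/def2-SVP in the gas phase, in electronic energy, between the minima at the two ends of the path.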